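A: Take `COC(=O)[C@H]1[C@H](C(F)(F)F)[C@@H:5]2[CH:9]=[N:6][C@@:1]1(C)[N:7]=[N:2]2` and its acetyl counterpart `COC(=O)[C@H]1[C@H](C(C)=O)[C@@H:5]2[CH:9]=[N:6][C@@:1]1(C)[N:7]=[N:2]2`. Both have a bridge of N7 and N2 that spans C1 and C5. C1 carries a methyl group and stands next to the carbon with the ester group. C5 carries a hydrogen and stands next to the carbon with the varied group: trifluoromethyl in one member, acetyl in the other.

B: Is the varied group on a reacting atom?

A: It stands one atom off, next to C5, on a carbon that neither gains nor loses a bond.

B: And what must change in the step?

A: C1-N7 and N2-C5 break, and N7-N2 rises to a triple bond as dinitrogen leaves. C5-C9 rises to a double bond, C9-N6 drops to a single bond, and C1-N6 rises to a double bond.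

B: What did the blind forecast make of the varied group?

A: The forecaster pictured C5 as somewhat electron-poor in the transition state. The forecaster reasoned that the trifluoromethyl group would withdraw strongly through the bonds and raise the barrier. An acetyl group should withdraw less strongly, and its carbonyl should lean toward the emerging double bond at C5. The forecaster concluded that the acetyl member would have the lower barrier, and it guessed a size for the gap.

B: The barriers, then?

A: Unless something else is named, an energy here is an electronic energy at ωB97M-V/def2-TZVP on geometries from B3LYP-D3(BJ)/def2-SVP in the gas phase, and a barrier is counted from the reactant at its lowest located minimum. The blind forecast that the acetyl member would have the lower barrier does not hold: the barrier in electronic energy above the reactant at its lowest located minimum at ωB97M-V/def2-TZVP//B3LYP-D3(BJ)/def2-SVP in the gas phase for the trifluoromethyl member, 9.8 kcal/mol, is lower than that for the acetyl member, 10.9 kcal/mol. On the size of the gap, the blind forecast of 1.5 kcal/mol for the gap by which the acetyl member would lie below the other, both barriers taken in electronic energy above the reactant at its lowest located minimum at ωB97M-V/def2-TZVP//B3LYP-D3(BJ)/def2-SVP in the gas phase, came out 2.6 kcal/mol too large.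

B: And going from one member to the other?

A: The barrier in electronic energy above the reactant at its lowest located minimum at ωB97M-V/def2-TZVP//B3LYP-D3(BJ)/def2-SVP in the gas phase of the acetyl member lies 1.1 kcal/mol above that of the trifluoromethyl member.

B: Now the transition states. Which bonds do we take up?

A: N2-C5, the breaking bond at the atom beside the varied group, and then C1-N7, the breaking bond at the methyl-bearing carbon. The bond orders are of Wiberg's kind, in the IAO basis, at B3LYP-D3(BJ)/def2-SVP. At the transition state of the trifluoromethyl member, N2-C5 and C1-N7 are about equally far along.

B: And the acetyl member?

A: N2-C5 and C1-N7 are about equally far along at the transition state of the acetyl member.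

B: Where on the path does the saddle point stand?

A: The transition state is early in both members.

B: How do the two members line up bond by bond?

A: The two members are about the same in the mean share of their change in bond order that the two breaking bonds have made, the share of its change in bond order that C1-N7 has made, the share of its change in bond order that N2-C5 has made and the synchronicity, all at the transition state.

B: Where does the step end?

A: Each member ends as dinitrogen and a six-membered ring that keeps the ester group and the varied group. The reaction energy in electronic energy between the separate, relaxed molecules of the two sides at ωB97M-V/def2-TZVP//B3LYP-D3(BJ)/def2-SVP in the gas phase for the trifluoromethyl member, -36.0 kcal/mol, and that for the acetyl member, -36.2 kcal/mol, are about the same.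

B: How do the barriers look at the geometry's own level?

A: The barrier in electronic energy above the reactant at its lowest located minimum at B3LYP-D3(BJ)/def2-SVP in the gas phase for the trifluoromethyl member, 6.4 kcal/mol, and that for the acetyl member, 7.2 kcal/mol, are about the same.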